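`CC[C:4]#[N+:6][N-:2]C.CC(C)(C)[C:5]#[CH:1]`

Notes to self on one saddle point and the many numbers that all get called its barrier.

Start with the drawing. The three-atom unit C4, N6, N2 carries an ethyl group on C4 and a methyl group on N2. N6 stands in the middle with the formal plus charge, and N2 has the formal minus charge. In the alkyne, C5 bears a tert-butyl group and C1 bears a hydrogen. The step as drawn is `CC[C:4]#[N+:6][N-:2]C.CC(C)(C)[C:5]#[CH:1]>>CC[c:4]1[n:6][n:2](C)[c:5](C(C)(C)C)[cH:1]1`. As drawn, from left to right, this step is a 1,3-dipolar cycloaddition of a nitrile imine to an alkyne.

C4-C1 and N2-C5 are the two bonds that form, so C4, N6, N2, C5 and C1 close into a ring. The product is a five-membered ring with the ethyl, methyl and tert-butyl groups still on their original atoms.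

Questions to keep apart: how high is the barrier, and in which kind of energy? How far apart do the kinds of energy stand? What does the number do on the same geometries at other levels? And where does the step end up?

The level is ωB97M-V/def2-TZVP//B3LYP-D3(BJ)/def2-SVP in the gas phase, the energies are given in electronic energy and a barrier is counted from the separated molecules, unless something else is named. The reference point for everything below is a barrier that comes to 8.6 kcal/mol above the separated molecules, in electronic energy at ωB97M-V/def2-TZVP//B3LYP-D3(BJ)/def2-SVP in the gas phase.

Now go through the kinds of energy, one at a time. Zero-point energy comes first, giving a barrier that comes to 9.3 kcal/mol above the separated molecules, in electronic energy with zero-point energy at ωB97M-V/def2-TZVP//B3LYP-D3(BJ)/def2-SVP in the gas phase. Enthalpy is next, with a barrier that comes to 9.0 kcal/mol above the separated molecules, in enthalpy at ωB97M-V/def2-TZVP//B3LYP-D3(BJ)/def2-SVP in the gas phase. The harmonic free energy comes out as a barrier that comes to 21.1 kcal/mol above the separated molecules, in free energy (harmonic, 1 atm) at ωB97M-V/def2-TZVP//B3LYP-D3(BJ)/def2-SVP in the gas phase.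

The treatment of low modes after Grimme gives each vibration an entropy between that of a harmonic oscillator and that of a free rotor, nearer the rotor the softer the vibration, and it leaves zero-point energy and enthalpy harmonic. With that treatment the calculation has a barrier that comes to 21.9 kcal/mol above the separated molecules, in free energy (low modes after Grimme, 1 atm) at ωB97M-V/def2-TZVP//B3LYP-D3(BJ)/def2-SVP in the gas phase.

The standard state is the last thing to change. For the harmonic treatment, the saddle point then stands at a barrier that comes to 19.2 kcal/mol above the separated molecules, in free energy (harmonic, 1 M) at ωB97M-V/def2-TZVP//B3LYP-D3(BJ)/def2-SVP in the gas phase. For the low-mode treatment, the entry is a barrier that comes to 20.0 kcal/mol above the separated molecules, in free energy (low modes after Grimme, 1 M) at ωB97M-V/def2-TZVP//B3LYP-D3(BJ)/def2-SVP in the gas phase.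

Now the comparison of levels, with the optimised structures left as they are. On the geometries optimised at B3LYP-D3(BJ)/def2-SVP, the saddle point's and those of the minima on both sides, the barrier in electronic energy above the separated molecules in the gas phase comes to 4.6 kcal/mol at B3LYP-D3(BJ)/def2-SVP, 8.7 kcal/mol at M06-2X/6-311+G(d,p), 8.8 kcal/mol at ωB97X-D/6-311+G(d,p), 9.9 kcal/mol at ωB97X-D/def2-TZVP and 8.6 kcal/mol at ωB97M-V/def2-TZVP.

Each shift is worth noting against the level of the geometry. For the first of these, from B3LYP-D3(BJ)/def2-SVP to M06-2X/6-311+G(d,p)//B3LYP-D3(BJ)/def2-SVP the barrier, counted from the separated molecules, rises by 4.1 kcal/mol; both barriers are in electronic energy in the gas phase. For the second, from B3LYP-D3(BJ)/def2-SVP to ωB97X-D/6-311+G(d,p)//B3LYP-D3(BJ)/def2-SVP the barrier, counted from the separated molecules, rises by 4.2 kcal/mol; both barriers are in electronic energy in the gas phase. For the last of the three, from B3LYP-D3(BJ)/def2-SVP to ωB97X-D/def2-TZVP//B3LYP-D3(BJ)/def2-SVP the barrier, counted from the separated molecules, rises by 5.3 kcal/mol; both barriers are in electronic energy in the gas phase.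

Last question: where the step leads. The step has a reaction energy that comes to -102.1 kcal/mol between the minima at the two ends of the path, in electronic energy at B3LYP-D3(BJ)/def2-SVP in the gas phase. It also has a reaction energy that comes to -105.7 kcal/mol between the minima at the two ends of the path, in electronic energy at ωB97M-V/def2-TZVP//B3LYP-D3(BJ)/def2-SVP in the gas phase.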